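For this oxygen shift along a three-carbon chain, what separates the barrier in two calculations on one set of geometries, and what allowance carries over to a next step of its kind? In the reaction `C/[C:8](=[CH:3]\N)[CH2:1][OH:4]>>C[C:8]([CH:3](N)[OH:4])=[CH2:1]`, C3 bears an amino group and one hydrogen, C8 bears a methyl group, and C1 bears two hydrogens and the hydroxyl group with O4. Sorted by what happens to the bonds, this step stands with steps that start from one molecule, from two public data sets, recomputed alike, in which likewise a carbon-oxygen bond forms, a carbon-oxygen bond breaks, a carbon-carbon single bond becomes a double bond and a carbon-carbon double bond becomes a single bond. In the steps of one class the same bonds change and the same ones share an atom; the members have at most 10 non-hydrogen atoms. The reactant is an open-chain allylic alcohol and also an enamine: the amino nitrogen stands directly on the alkene carbon C3, while the oxygen stands on C1, one carbon away from the double bond. The C1-O4 bond breaks and the C3-O4 bond forms, which carries the oxygen from one end of the chain to the other. The C8-C3 double bond drops to a single bond, and C1-C8 rises to a double bond. At the saddle point the reacting atoms C1, C8, C3 and O4 form a ring of four atoms. New in the product are a methylene end at C1 and a hemiaminal carbon, C3, which bears the amino group, the hydroxyl group and one hydrogen. Electronic energies in the gas phase, barriers from the minimum at the reactant end of the path; both levels on geometries from B3LYP-D3(BJ)/def2-SVP. This step's barrier is 59.4 kcal/mol at B3LYP/def2-SVP and 58.5 kcal/mol at B3LYP-D3(BJ)/def2-SVP: it moves by -0.9 kcal/mol. Of its class 302 steps are computed alike: for them that move has a median of -0.4 kcal/mol, and eight of ten lie between -1.1 kcal/mol and +0.2 kcal/mol: this step lies inside that span. The class's median move is small, -0.4 kcal/mol, so it is the allowance that counts; what carries over to a next step computed alike is the barrier at B3LYP/def2-SVP plus the class's median, with an allowance of 0.7 kcal/mol, as an estimate of the barrier at B3LYP-D3(BJ)/def2-SVP: eight of ten or more of the counted steps lay inside. Taken as it is, this step's barrier at B3LYP/def2-SVP misses the one at B3LYP-D3(BJ)/def2-SVP by 0.9 kcal/mol; the sum with the median, 59.0 kcal/mol, is 0.5 kcal/mol off, within the allowance. This step belongs to the 302 steps counted.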